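`COC(=O)CC[C@@H:9]([CH2:8]C)[O:5][C:1](SC)=[S:2]>>COC(=O)CC/[CH:9]=[CH:8]\C.CS[C:1](=[O:5])[SH:2]`

`CS[C:1]([O:5][C@@H:9](CC1OCCO1)[CH2:8]C)=[S:2]>>C/[CH:8]=[CH:9]\CC1OCCO1.CS[C:1](=[O:5])[SH:2]`

The two reactions shown share their class: either one, taken from left to right as drawn, is a Chugaev elimination.

One change between the two structures: the (methoxycarbonyl)methyl member has a (methoxycarbonyl)methyl group where the 1,3-dioxolan-2-yl member has a 1,3-dioxolan-2-yl group, a ring of five atoms holding two oxygens.

Left-hand side of each member, one molecule: C9 carries O5, and O5 is bonded to C1, which holds S2 by a double bond and also bears a methylthio group. C8 is bonded to C9 and carries H8 and a methyl group.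

Right-hand side of each member, two molecules: an alkene with its double bond between C8 and C9, and a second molecule built on C1, in which S2 carries the former H8.

For both members, the H8-S2 bond forms, the H8-C8 bond breaks and the C9-O5 bond breaks. C8-C9 rises to a double bond, O5-C1 rises to a double bond, and C1-S2 drops to a single bond.

The changed group stands on none of these atoms and next to none of them. On the left-hand side, a methylene lies between it and C9. On the right-hand side, it stands in the alkene, with that methylene still between it and C9, and the second molecule is identical for both members.

Right-hand side less left-hand side, taken between the separate, relaxed molecules of the two sides: that is either member's reaction energy; two reaction energies within 1.0 kcal/mol of each other are too close to call; otherwise the more negative one is named as the lower; the four numbers rest on the structures optimised at B3LYP-D3(BJ)/def2-SVP; what is compared throughout is the electronic reaction energy in the gas phase.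

For the reaction energy at B3LYP-D3(BJ)/def2-SVP the calculation returns 18.2 kcal/mol for the (methoxycarbonyl)methyl member and 16.8 kcal/mol for the 1,3-dioxolan-2-yl member; the two differ by 1.4 kcal/mol, with the 1,3-dioxolan-2-yl member the lower.

At B3LYP-D3(BJ)/def2-TZVP the (methoxycarbonyl)methyl member shows a reaction energy of 12.1 kcal/mol, the 1,3-dioxolan-2-yl member one of 10.3 kcal/mol; the 1,3-dioxolan-2-yl member's reaction energy is the lower of the two, by 1.8 kcal/mol.

The difference, the 1,3-dioxolan-2-yl member's reaction energy less the (methoxycarbonyl)methyl member's, is itself a reaction energy: that of a formal exchange, the 1,3-dioxolan-2-yl member's reaction run forwards and the (methoxycarbonyl)methyl member's run backwards.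

The step from B3LYP-D3(BJ)/def2-SVP to B3LYP-D3(BJ)/def2-TZVP changes the reaction energy of the (methoxycarbonyl)methyl member by -6.1 kcal/mol and that of the 1,3-dioxolan-2-yl member by -6.5 kcal/mol; the difference between the two changes by 0.4 kcal/mol, from -1.4 kcal/mol to -1.8 kcal/mol.

Within the class (124 counted pairs from 141 reactions), 0.5 kcal/mol is the median size of a difference's change, 5.9 kcal/mol that of a reaction energy's shift; in eight pairs out of ten the change is 1.1 kcal/mol or less; ranking is possible at B3LYP-D3(BJ)/def2-SVP for 96 pairs: at B3LYP-D3(BJ)/def2-TZVP the ranking comes out the same in 89, opposite in none, too close to call in 7; this pair is one of the pairs counted for the class.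

On a further pair from this class, the difference at B3LYP-D3(BJ)/def2-TZVP can be put equal to the one at B3LYP-D3(BJ)/def2-SVP, a rule that is off by 1.1 kcal/mol or less eight times out of ten; in 89 of the 96 ranked pairs the lower member stays the same; one reaction energy alone shifts by 5.9 kcal/mol in the median, at least double the 0.5 kcal/mol of a difference; the counts compare one setting with the other and give no verdict on either level.

This pair: a change of 0.4 kcal/mol in the difference, within the 1.1 kcal/mol that covers eight pairs in ten; the 1,3-dioxolan-2-yl member stays the lower member, at B3LYP-D3(BJ)/def2-SVP and at B3LYP-D3(BJ)/def2-TZVP.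

How often such an estimate holds was counted on some computed cases of the class; for further cases it may hold less often.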